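Read the groups off the drawing: `O=[C:6]=[NH:5].CN[CH:3]([NH2:9])[CH3:4]>>O=[C:6]([NH2:5])[CH3:4].[H]/[N:9]=[CH:3]/NC`. What is called its class here: steps of two public data sets, computed anew, whose bonds form, break and change in order between the same elements and in the same pattern as this one's. The molecule on the left is isocyanic acid. Its carbon C6 stands between a doubly bonded oxygen and the doubly bonded nitrogen N5 and carries no hydrogen, while N5 carries one hydrogen. The partner is a saturated amine with two nitrogens on one carbon. That carbon, C3, bears a hydrogen, a methylamino group, the amino nitrogen N9 and the methyl carbon C4. N9 carries two hydrogens, and the one named H9 is the one that takes part. The methyl group on C4 keeps its three hydrogens, and the methylamino group has no bond on the list of changes.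

Two bonds form and two break. C3-C4 breaks and C4-C6 forms, which passes the methyl group from C3 to C6. N9-H9 breaks and N5-H9 forms, which passes H9 from N9 to N5. C3-N9 rises to a double bond, and C6-N5 drops to a single bond. At the saddle point the reacting atoms form a ring of six atoms, running C3, C4, C6, N5, H9, N9 and back to C3. The products are acetamide, with the new methyl group on its carbonyl carbon and H9 on its amide nitrogen, and an amidine, in which C3 keeps its hydrogen and the methylamino group and gains the new double bond to N9.

Both barriers are electronic energies in the gas phase, counted from the separated molecules, on geometries from B3LYP-D3(BJ)/def2-SVP. The barrier of this step: 58.6 kcal/mol at B3LYP/def2-SVP; 52.0 kcal/mol at B3LYP-D3(BJ)/def2-SVP; the move, -6.6 kcal/mol. The class's own record, 88 steps computed alike: a median move of -7.2 kcal/mol, eight of ten from -8.4 kcal/mol to -5.7 kcal/mol: this step lies inside that span. The barrier at B3LYP/def2-SVP with the class's median added came within 1.5 kcal/mol of the barrier at B3LYP-D3(BJ)/def2-SVP in eight of ten or more of these steps: allow for as much on a next step of the class. This step's own sum, 51.4 kcal/mol, misses its barrier at B3LYP-D3(BJ)/def2-SVP by 0.6 kcal/mol: within the allowance; with nothing added the two barriers lie 6.6 kcal/mol apart; this step is itself among the 88 steps counted.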